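Let us put the two structures on the board and take our time with them: `C[C:3](=[O:6])[CH:8]=[C:1]=[O:7].FC(F)(F)[CH:2]=[O:10]>>C[C:3]1=[CH:8][C:1](=[O:7])[O:10][C@@H:2](C(F)(F)F)[O:6]1`. The forecaster pictured the chain from O6 through C3 and C8 to C1 as a four-atom unit, with the carbon-oxygen double bond of the aldehyde as the two-atom unit. The step drawn here, read from left to right, is a [4+2] cycloaddition of an alpha-oxoketene with a carbonyl compound to a 1,3-dioxin-4-one. Partner A is `C[C:3](=[O:6])[CH:8]=[C:1]=[O:7]`, which bears C1, C3, O6, O7 and C8, and partner B is `[O:10]=[CH:2]C(F)(F)F`, which bears C2 and O10.

We can read the changes straight off the drawing. O6-C2 and C1-O10 are the new bonds. C2-O10 drops to a single bond, O6-C3 drops to a single bond, and C8-C1 drops to a single bond, while C3-C8 rises to a double bond. The drawn product holds a six-membered ring. The methyl group stays on C3, and the trifluoromethyl group stays on C2.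

Now let us follow the forecaster, who had only this drawing to go on. The forecaster reasoned that the trifluoromethyl group would make C2 a much better electrophile than an ordinary aldehyde carbon. It expected O6-C2 to be further advanced on that account than with a simple aldehyde. It also reasoned that the same group would somewhat reduce the nucleophilicity of O10. The forecaster judged C1 to be the most electrophilic site of all, so it expected C1-O10 to be the shorter of the two new bonds, and it expected O6-C2 to be longer yet clearly engaged. The forecaster concluded that both contacts would lie short of a nonbonded distance and far from their final lengths, so the transition state should be central. For the height of the step, the forecaster thought the electronic barrier should be small between an activated ketene and an activated aldehyde. It reasoned that bringing two molecules together would add an entropic cost on top.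

Now we turn to the calculation, and we fix our terms first: unless something else is named, an energy here is a free energy (low modes after Grimme, 1 M) at B3LYP-D3(BJ)/def2-TZVP on geometries from B3LYP-D3(BJ)/def2-SVP in the gas phase, and a barrier is counted from the separated molecules. The saddle point on the way carries a single imaginary frequency of 149i cm-1. How high is the climb? The calculation puts the step at a barrier of 13.7 kcal/mol in free energy (low modes after Grimme, 1 M) above the separated molecules at B3LYP-D3(BJ)/def2-TZVP//B3LYP-D3(BJ)/def2-SVP in the gas phase. The blind forecast of 19.0 kcal/mol for the barrier in free energy (low modes after Grimme, 1 M) above the separated molecules at B3LYP-D3(BJ)/def2-TZVP//B3LYP-D3(BJ)/def2-SVP in the gas phase lies 5.3 kcal/mol over the calculated value. Past the saddle, the step closes with a reaction energy of -9.7 kcal/mol in free energy (low modes after Grimme, 1 M) between the separate, relaxed molecules of the two sides at B3LYP-D3(BJ)/def2-TZVP//B3LYP-D3(BJ)/def2-SVP in the gas phase.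

What does the change of shape cost each molecule at the saddle? Partner A carries an electronic distortion energy of partner A of 9.6 kcal/mol at B3LYP-D3(BJ)/def2-SVP in the gas phase. Partner B carries an electronic distortion energy of partner B of 3.4 kcal/mol at B3LYP-D3(BJ)/def2-SVP in the gas phase. Next on the board comes an electronic interaction energy of -16.9 kcal/mol between the two distorted partners at the transition state at B3LYP-D3(BJ)/def2-SVP in the gas phase.

Let us go to the geometry, one new bond at a time. The optimised structure of the transition state has an O6-C2 distance of 2.07 Å at the transition state. The forecast of 2.15 Å for O6-C2 is 0.08 Å longer than the calculated value and counts as a hit. Then comes an O6-C2 distance of 1.41 Å at the product end of the path. Turning to the other new bond, the optimised structure has a C1-O10 distance of 2.19 Å at the transition state. The forecast of 1.85 Å for C1-O10 is 0.34 Å shorter than the calculated value. The guess that C1-O10 would be the shorter of the two new bonds does not hold: at the transition state O6-C2 is the shorter. The path ends with a C1-O10 distance of 1.39 Å at the product end of the path.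

How does the motion across the saddle divide between these two bonds? O6-C2 makes up 36% of the stretching of the two forming bonds in the imaginary mode, and C1-O10 makes up 64% of the stretching of the two forming bonds in the imaginary mode.

Lengths alone leave us wanting the electrons, so we write one more convention on the board: the charges are IAO charges and the bond orders are of Wiberg's kind, in the IAO basis, at B3LYP-D3(BJ)/def2-SVP. The chain of partner A shows O6-C3 with a bond order of 1.63 at the transition state, C3-C8 with a bond order of 1.19 and C8-C1 with a bond order of 1.48. Beside these stand C1-O7 with a bond order of 2.10 and C2-O10 with a bond order of 1.71. For the new bonds themselves, the bond order of O6-C2 at the transition state, 0.23, is larger than that of C1-O10, 0.15. How far along the way are they? O6-C2 has made 21% of its change in bond order at the transition state, and C1-O10 has made 15% of its change in bond order. On average the two forming bonds stand at 18% of their change in bond order. The blind forecast that the transition state would be central does not hold: the transition state is early.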